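Both reactions start from a four-membered ring of three carbons and one nitrogen, with one carbon-nitrogen double bond and a methyl group on a ring carbon. Both run through the same bond changes. For the 1,3-dioxolan-2-yl member the step is drawn as `C[C@@:5]1(C2OCCO2)[CH2:6][CH:9]=[N:4]1>>C/[C:5](C1OCCO1)=[N:4]\[CH:9]=[CH2:6]`. Reading the two sides of that drawing, C6-C5 breaks and the ring opens, C6-C9 rises to a double bond, N4-C5 rises to a double bond, and C9-N4 drops to a single bond. The 4-pyridyl member starts from `C[C@@]1(c2ccncc2)CC=N1` and goes through all of this with the same labelled atoms.

One group differs, the one beside the methyl group on C5. C5 is itself an end of the bond that breaks: the change sits on an atom that loses a bond.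

What has to be known? Three things: how high each barrier stands, what each transition state looks like at the breaking bond, and where each step ends. None of these can be read off the drawing.

Energies need a stated footing: the level here is ωB97M-V/def2-TZVP//B3LYP-D3(BJ)/def2-SVP in the gas phase and the kind of energy electronic energy, save where another is named; a barrier is measured from the reactant at its lowest located minimum. What, then, does exchanging the group do to the barrier? Going from the 4-pyridyl member to the 1,3-dioxolan-2-yl member raises the barrier in electronic energy above the reactant at its lowest located minimum at ωB97M-V/def2-TZVP//B3LYP-D3(BJ)/def2-SVP in the gas phase by 4.5 kcal/mol, from 36.7 kcal/mol to 41.2 kcal/mol.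

A barrier is one number for a whole structure, and a sceptic wants to look inside that structure. For the saddle points, charges are IAO charges and bond orders are Wiberg bond orders in the IAO basis, at B3LYP-D3(BJ)/def2-SVP. Where on the path does each one stand? The transition state is central in both members.

The bond to examine is C6-C5, with the exchanged group sitting on C5. How long is it in each member, and what charge do its two end atoms carry? The two members are about the same in the C6-C5 distance, the charge on C6 and the charge on C5, all at the transition state.

Then the other end of the step, the open-chain product. How do the two reactions compare from reactant to product? The reaction energy in electronic energy between the reactant and the product, each at its lowest located minimum at ωB97M-V/def2-TZVP//B3LYP-D3(BJ)/def2-SVP in the gas phase for the 4-pyridyl member, -4.7 kcal/mol, is lower than that for the 1,3-dioxolan-2-yl member, 0.2 kcal/mol.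

A final check concerns the method, and the one used for the geometries gives its own barriers: the barrier in electronic energy above the reactant at its lowest located minimum at B3LYP-D3(BJ)/def2-SVP in the gas phase for the 1,3-dioxolan-2-yl member, 37.4 kcal/mol, is higher than that for the 4-pyridyl member, 31.6 kcal/mol.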